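`CC(C)(C)c1cc[c:1]([C:3](=[O:8])[N-:6][Br:7])cc1`

Start from the drawing. C3 is a carbonyl carbon, double-bonded to O8, and it has two other neighbours: C1, the ring carbon of a benzene ring with a tert-butyl group para to it, and N6, which carries the formal negative charge and the bromine Br7. The step as drawn: `CC(C)(C)c1cc[c:1]([C:3](=[O:8])[N-:6][Br:7])cc1>>CC(C)(C)c1cc[c:1]([N:6]=[C:3]=[O:8])cc1.[Br-:7]`. Reading across, C1-N6 forms, C1-C3 breaks, N6-Br7 breaks, and C3-N6 rises to a double bond. On the right, N6 is joined to both C1 and C3, C3 keeps O8, and Br7 stands alone as bromide.

The step drawn here, read from left to right, is a Hofmann rearrangement of an N-haloamide anion to an isocyanate and a halide ion.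

The forecaster reasoned that the nitrogen-bromine bond was the weakest link. The forecaster pictured the aryl ring sliding over to an electron-poor nitrogen as bromide departed. The forecaster expected a moderate barrier for that shift. The forecaster expected a strongly downhill reaction as well, because a weak nitrogen-bromine bond and a delocalised anion would be traded for a very stable isocyanate and a well-solvated bromide.

Convention for everything below: the level is ωB97M-V/def2-TZVP//B3LYP-D3(BJ)/ma-def2-SVP (with p functions on hydrogen) in a conductor-like polarizable continuum model of water and the energies are given in electronic energy, unless something else is named; a barrier is counted from the reactant at its lowest located minimum; the geometries were optimised in that medium too.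

How high is the saddle point, then? The calculation arrives at a barrier in electronic energy above the reactant at its lowest located minimum at ωB97M-V/def2-TZVP//B3LYP-D3(BJ)/ma-def2-SVP (with p functions on hydrogen) in a conductor-like polarizable continuum model of water that comes to 18.7 kcal/mol. The blind forecast of 20.0 kcal/mol for the barrier in electronic energy above the reactant at its lowest located minimum at ωB97M-V/def2-TZVP//B3LYP-D3(BJ)/ma-def2-SVP (with p functions on hydrogen) in a conductor-like polarizable continuum model of water lies 1.3 kcal/mol over the calculated value and counts as a hit.

Now the same saddle point in other kinds of energy, one at a time. Zero-point energy is the first correction, and it brings a barrier in electronic energy with zero-point energy above the reactant at its lowest located minimum at ωB97M-V/def2-TZVP//B3LYP-D3(BJ)/ma-def2-SVP (with p functions on hydrogen) in a conductor-like polarizable continuum model of water that comes to 17.1 kcal/mol.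

The enthalpy of activation is the heat that must go in at constant pressure to take the reactant to the transition state. For this step the figure is a barrier in enthalpy above the reactant at its lowest located minimum at ωB97M-V/def2-TZVP//B3LYP-D3(BJ)/ma-def2-SVP (with p functions on hydrogen) in a conductor-like polarizable continuum model of water that comes to 17.3 kcal/mol.

Free energy comes next, with a barrier in free energy (harmonic, 1 atm) above the reactant at its lowest located minimum at ωB97M-V/def2-TZVP//B3LYP-D3(BJ)/ma-def2-SVP (with p functions on hydrogen) in a conductor-like polarizable continuum model of water that comes to 17.2 kcal/mol. The low modes get their own treatment in a barrier in free energy (low modes after Grimme, 1 atm) above the reactant at its lowest located minimum at ωB97M-V/def2-TZVP//B3LYP-D3(BJ)/ma-def2-SVP (with p functions on hydrogen) in a conductor-like polarizable continuum model of water that comes to 17.0 kcal/mol. The standard state is the last choice on the list. The harmonic treatment there has a barrier in free energy (harmonic, 1 M) above the reactant at its lowest located minimum at ωB97M-V/def2-TZVP//B3LYP-D3(BJ)/ma-def2-SVP (with p functions on hydrogen) in a conductor-like polarizable continuum model of water that comes to 17.2 kcal/mol. Its low-mode partner stands at a barrier in free energy (low modes after Grimme, 1 M) above the reactant at its lowest located minimum at ωB97M-V/def2-TZVP//B3LYP-D3(BJ)/ma-def2-SVP (with p functions on hydrogen) in a conductor-like polarizable continuum model of water that comes to 17.0 kcal/mol.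

Next question: where does the count start? Everything so far starts at the reactant's lowest minimum. The minimum at the reactant end of the path is a starting point of its own, and from there the step has a barrier in electronic energy above the minimum at the reactant end of the path at ωB97M-V/def2-TZVP//B3LYP-D3(BJ)/ma-def2-SVP (with p functions on hydrogen) in a conductor-like polarizable continuum model of water that comes to 18.6 kcal/mol.

Last, where the step leads.

The path shows a -40.7 kcal/mol reaction energy in electronic energy between the minima at the two ends of the path at ωB97M-V/def2-TZVP//B3LYP-D3(BJ)/ma-def2-SVP (with p functions on hydrogen) in a conductor-like polarizable continuum model of water.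

The same path has a -44.3 kcal/mol reaction energy in electronic energy between the minima at the two ends of the path at B3LYP-D3(BJ)/ma-def2-SVP (with p functions on hydrogen) in a conductor-like polarizable continuum model of water.

The two sides show a -38.1 kcal/mol reaction energy in electronic energy between the separate, relaxed molecules of the two sides at ωB97M-V/def2-TZVP//B3LYP-D3(BJ)/ma-def2-SVP (with p functions on hydrogen) in a conductor-like polarizable continuum model of water.

The blind forecast of -35.0 kcal/mol for the reaction energy in electronic energy between the separate, relaxed molecules of the two sides at ωB97M-V/def2-TZVP//B3LYP-D3(BJ)/ma-def2-SVP (with p functions on hydrogen) in a conductor-like polarizable continuum model of water lies 3.1 kcal/mol over the calculated value.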